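`[CH2:3]=[N+:1]=[N-:6].CCO[C:7](C)=[CH2:8]`

Let us start with the bonds. C3-C8 forms, and N6-C7 forms; those are the two new bonds. C3 is the methylene carbon of `[CH2:3]=[N+:1]=[N-:6]`, N6 is its terminal nitrogen, and N1 is the atom between them. In `CCO[C:7](C)=[CH2:8]`, C7 bears the ethoxy group and a methyl group, and C8 is the methylene end of the alkene. The double bond C3-N1 drops to a single bond. The double bond C8-C7 drops to a single bond as well. What we draw on the right of the board is `CCO[C@:7]1(C)[N:6]=[N:1][CH2:3][CH2:8]1`, where C7 is now a stereocentre bonded to oxygen, to the methyl carbon, to N6 and to C8.

At the saddle point the reacting atoms C3, N1, N6, C7 and C8 form a ring of five atoms. We have the structures of that saddle point and of the minima on both sides from B3LYP-D3(BJ)/def2-SVP in the gas phase; every other level we look at is an energy evaluation on those same structures.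

So we write our questions on the board. How high is the climb from the two separate molecules to this saddle point? What do the other two levels make of that same climb? And what does each of them give for the energy of the whole step?

One convention for the board: what follows is electronic energy at B3LYP-D3(BJ)/def2-SVP in the gas phase wherever nothing else is named, with each barrier counted from the separated molecules.

Now the barriers. For the geometry's own level we write down a barrier of 18.8 kcal/mol in electronic energy above the separated molecules at B3LYP-D3(BJ)/def2-SVP in the gas phase. Keeping the name of the method and changing the basis set, the calculation finds a barrier of 16.8 kcal/mol in electronic energy above the separated molecules at B3LYP-D3(BJ)/6-31G(d)//B3LYP-D3(BJ)/def2-SVP in the gas phase. The third entry in our column is a barrier of 25.0 kcal/mol in electronic energy above the separated molecules at ωB97X-D/def2-TZVP//B3LYP-D3(BJ)/def2-SVP in the gas phase.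

Next to them we put the reaction energies, in the same order. The geometry's own level yields a reaction energy of -30.3 kcal/mol in electronic energy between the separate, relaxed molecules of the two sides at B3LYP-D3(BJ)/def2-SVP in the gas phase. Beneath it stands a reaction energy of -34.9 kcal/mol in electronic energy between the separate, relaxed molecules of the two sides at B3LYP-D3(BJ)/6-31G(d)//B3LYP-D3(BJ)/def2-SVP in the gas phase. The last line of this column is a reaction energy of -33.3 kcal/mol in electronic energy between the separate, relaxed molecules of the two sides at ωB97X-D/def2-TZVP//B3LYP-D3(BJ)/def2-SVP in the gas phase.

That leaves the shifts of the barrier against the geometry's own level. Going from B3LYP-D3(BJ)/def2-SVP to B3LYP-D3(BJ)/6-31G(d)//B3LYP-D3(BJ)/def2-SVP, in electronic energy in the gas phase, lowers the barrier, counted from the separated molecules, by 2.0 kcal/mol. Going from B3LYP-D3(BJ)/def2-SVP to ωB97X-D/def2-TZVP//B3LYP-D3(BJ)/def2-SVP, in electronic energy in the gas phase, raises the barrier, counted from the separated molecules, by 6.2 kcal/mol.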